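The drawn structures are these: `c1c(ccc(c1)[C:9]#[CH:4])/C=C1\SC(N(C1=O)CC(O)=O)=S.c1([N:6]=[N+:1]=[N-:7])ccc(OC)cc1>>O=C1N(C(S/C1=C\c1ccc(-[c:9]2[n:7][n:1][n:6](-c3ccc(cc3)OC)[cH:4]2)cc1)=S)CC(=O)O`. The substrate carries a terminal alkyne on a benzene ring. C4 bears the terminal hydrogen and C9 is bonded to the ring. In the anisyl azide, N6, N1 and N7 make up the azide chain, with N6 on the ring that carries the methoxy group. In the product, C4-N6 and C9-N7 are new bonds. The product holds a five-membered ring.

This is a cycloaddition of an azide to a terminal alkyne that gives the 1,4-triazole.

How high should the barrier be? The forecaster had the drawings, the changing bonds, the method and what was asked, but no number. The forecaster reasoned that the azide and the alkyne would both have to bend. It concluded that much of the barrier would be the cost of that distortion. The forecaster judged that the groups on the two rings would have small effects. The forecaster also reasoned that the two partners would bind to each other in the reactant, and it argued that losing this binding at the saddle point would add to the barrier.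

How long should the forming bonds be at the transition state? The forecaster reasoned that a strongly exothermic step would have an early transition state with long forming bonds. The forecaster judged C4 to be the unhindered end of the alkyne, able to approach N6 closely. The forecaster judged C9 to be more hindered, and it reasoned that the aryl ring there would stabilise developing charge or radical character. From this it concluded that C4-N6 should be the shorter of the two and C9-N7 the longer.

Now the calculation. The origin of both geometries and energies is OrbMol v2, a neural network potential. The potential approximates ωB97M-V/def2-TZVPD. Geometries and energies both include a correction from a small network taught on similar steps at the potential's target DFT level. Gas-phase electronic energy is meant, counted from the complex of both partners.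

What does the whole step come to in energy? The computation gives a -69.1 kcal/mol reaction energy, from start to end of the path.

And how high is the climb? This step has a 24.0 kcal/mol barrier. The blind forecast of 23.0 kcal/mol for the barrier lies 1.0 kcal/mol under the calculated value. One arrangement and conformer of the partners was followed, and a lower one may exist.

GFN2-xTB gave charges and Wiberg bond orders. What do the bonds look like at the saddle point? The forming bonds show a C4-N6 bond order of 0.27 at the saddle and a C9-N7 bond order of 0.24. The alkyne carbons have a C4-C9 bond order of 2.51. The azide chain has an N6-N1 bond order of 1.43 and an N1-N7 bond order of 2.10.

That leaves the distances. The triazole ring has C4-N6 at 1.35 Å at the product end and C9-N7 measuring 1.36 Å in the path's last minimum.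

The saddle point has C4-N6 measuring 2.08 Å at the transition state. The guess of 2.13 Å for C4-N6 is 0.05 Å longer than the calculated value.

For the other forming bond, the optimised structure shows a C9-N7 length of 2.20 Å in the transition state. The forecast of 2.21 Å for C9-N7 is 0.01 Å longer than the calculated value.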